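At the reactant end of the path no bond has started to change, and the two molecules stand as on the left of the reaction `[BH3-:3][NH3+:7].C1COC([CH:1]=[O:8])O1>>[BH2:3][NH2:7].C1COC([CH2:1][OH:8])O1`. The step drawn here, read from left to right, is a transfer of two hydrogens from an amine borane to a carbonyl group. One molecule, `[BH3-:3][NH3+:7]`, is the amine borane. Boron B3 and nitrogen N7 are joined to each other, and each of these atoms otherwise carries three hydrogens, with no carbon group on either. B3 is drawn with a negative formal charge and N7 with a positive one. Among the hydrogens, H3 sits on B3 and H7 sits on N7.

The other molecule, `C1COC([CH:1]=[O:8])O1`, is an aldehyde. Its carbonyl group joins C1 to O8 by a double bond. O8 bears no further atom, while C1 bears one hydrogen and a carbon of a ring. That ring has five members, three carbons and two oxygens. The carbon attached to C1 lies between the two ring oxygens and carries one hydrogen, so it is an acetal carbon standing right next to the carbonyl group. The remaining two ring atoms are methylene groups, and no bond of the ring changes in this step.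

Reading across the arrow, two bonds form, H7-O8 and H3-C1, and two break, H7-N7 and B3-H3. H3 thus passes from boron to carbon, and H7 passes from nitrogen to oxygen. C1-O8 drops to a single bond. The carbonyl group has become a primary alcohol in `C1COC([CH2:1][OH:8])O1`: C1 now carries two hydrogens and the ring carbon, and O8 carries the former H7. The other product is `[BH2:3][NH2:7]`, in which B3 and N7 remain bonded to each other, each with two hydrogens, and both formal charges have gone. Both molecules on the right are neutral as drawn, as are the two on the left taken as wholes. At B3LYP-D3(BJ)/def2-SVP in the gas phase: electronic energies, counted from the complex of the two partners; a bond's progress is the share made of its change in Wiberg bond order between the path's two ends. 7.9 kcal/mol up to the saddle point, -22.7 kcal/mol from end to end of the path. At the saddle point H7-O8 measures 1.40 Å (bond order 0.27), H3-C1 measures 1.39 Å (bond order 0.41), H7-N7 measures 1.13 Å (bond order 0.62) and B3-H3 measures 1.37 Å (bond order 0.52). There the four forming and breaking bonds have come 38% of their way on the mean; in its class, 97 steps computed alike, the median is 38% and eight of ten lie between 35% and 41%: this step lies inside that span. Cut in two at their median reaction energy, -15.3 kcal/mol, these steps stand so: the more downhill half has its saddle points at a median of 38%, the other half at 39%: within a point of each other: in this class the two halves do not part; this step is of the more downhill half. Three classes, computed alike and ordered by their median reaction energies, each with that median and, behind it, the median of how far the bonds have come at its saddle points: 258 steps of the kind a 1,3-dipolar cycloaddition of an azomethine ylide to an alkene: -43.0 kcal/mol, 27%; this step's own class, 97 steps: -15.3 kcal/mol, 38%; 632 steps of the kind an electrocyclic ring opening of a cyclobutenone to a vinylketene: -1.5 kcal/mol, 59%. Eight of ten or more of the steps of this step's class keep within 3 points of its median; allow for as much on a next step of the class.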